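A forecaster could see the structures of the reactants and products and the bonds that change, and it could see no number from the calculation. The reaction as drawn is `c1(n[c:9](c(C)c(n1)N1CC(NC(c2c(c3c(s2)nnc(Cl)c3C)N)=O)C1)[Cl:4])C.C1C[NH:8]CC1>>c1(n[c:9]([NH+:8]2CCCC2)c(C)c(N2CC(C2)NC(c2sc3c(c(C)c(Cl)nn3)c2N)=O)n1)C.[Cl-:4]`. As drawn, the step is an attack of a neutral amine at a heteroaryl carbon that carries chlorine. C9 belongs to a six-membered ring with two ring nitrogens and bears Cl4, while N8 is the ring nitrogen of the pyrrolidine and carries one hydrogen. C9-N8 forms and C9-Cl4 breaks. In the products N8 carries a formal positive charge and its hydrogen, beside a chloride ion.

The forecaster reasoned that making an ion pair from neutral partners in the gas phase would be costly. It expected the two ring nitrogens to help by accepting negative charge. It judged the substrate a poor electrophile for this ring class all the same. The azetidine nitrogen across the ring should donate strongly into the ring, and the two methyl groups should add further electron density. The methyl group next to C9 should also hinder the approach of the amine. Pyrrolidine was thought to be a good, compact nucleophile that would offset these effects only in part. The forecaster judged that these effects would set the height of the barrier. It reasoned that substantial bonding between N8 and C9 would be needed before chloride could leave. It expected C9-N8 to lie close to a single bond at the saddle point. It expected C9-Cl4 to be clearly stretched at the saddle point as charge flowed onto the chlorine.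

Both geometries and energies stem from the neural network potential OrbMol v2. In what follows, the scale is gas-phase free energy (low modes treated after Grimme, 1 atm and 298 K), from the two partners' complex. For the attack of N8 on C9 the calculation gives a 22.8 kcal/mol barrier, and the blind forecast of 36.0 kcal/mol for the barrier ended up 13.2 kcal/mol too high. The step as a whole comes with a reaction energy of -12.8 kcal/mol between the minima at either end, with the products together as an ion pair. Just one starting conformer and arrangement of the partners was followed.

Now the structure of the saddle point. Bond orders (Wiberg) and charges were computed with GFN2-xTB. The transition state carries a bond order of 0.53 for C9-N8 at the saddle and a bond order of 0.76 for C9-Cl4. Between the two reactants, the pyrrolidine has given up electron density at the transition state, and the substrate has taken up electron density at the saddle point.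

The product structure has a C9-N8 separation of 1.46 Å at the product end. The optimised transition state has a C9-N8 distance of 1.77 Å at the saddle point, and the forecast of 1.65 Å for C9-N8 lay 0.12 Å too short. On the reactant side the substrate shows C9-Cl4 at 1.74 Å in the path's first minimum. The transition state shows C9-Cl4 at 1.90 Å in the transition structure, and the guess of 2.30 Å for C9-Cl4 proved 0.40 Å too long. The potential approximates ωB97M-V in def2-TZVPD. To agree with DFT on like steps, the energy of the saddle point was lowered by three tenths of a kcal/mol.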